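What happens, bond by bond, when these two molecules meet: `C[C:5](C)=[S+:4][O-:9].COC(OC)[C:1]#[C:7]C>>COC(OC)[C:1]1=[C:7](C)[O:9][S:4][C:5]1(C)C`?

Start with the drawing. C5 carries two methyl groups and a double bond to S4. S4 bears the positive formal charge and O9, bonded to it, the negative one. C1 and C7 share a triple bond, with a methyl group on C7 and, on C1, a carbon that bears two methoxy groups.

As drawn, from left to right, this step is a 1,3-dipolar cycloaddition of a sulfine (a thiocarbonyl oxide) to an alkyne.

Partner A is `C[C:5](C)=[S+:4][O-:9]`, which bears S4, C5 and O9, and partner B is `C[C:7]#[C:1]C(OC)OC`, which bears C1 and C7.

Two bonds form, C5-C1 and O9-C7, and a five-membered ring of C1, C7, O9, S4 and C5 closes. C5-S4 drops to a single bond, and C1-C7 stands as a double bond in the product, `COC(OC)C1=C(C)OSC1(C)C`.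

The forecaster reasoned, probably mistakenly, that the two methyl groups would make C5 the nucleophilic end of partner A; in a sulfine that end is usually the oxygen. It reasoned, probably also mistakenly, that the two oxygen atoms of the acetal group would make C1 the more electrophilic alkyne carbon; that is more likely the far carbon, C7. The forecaster expected C5-C1 to be further along than O9-C7 at the transition state, because on those premises this contact would carry the main orbital overlap. It also expected the forming carbon-oxygen bond to be the longer of the two there. The forecaster thought the alkyne would have to bend both its substituents out of line, and it expected the doubly substituted C5 to add to the barrier.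

Now to the saddle point. The optimised structure has lengths of 2.26 Å for C5-C1 and 2.18 Å for O9-C7 at the transition state. The guess that the carbon-oxygen bond would be the longer of the two did not hold.

The forecast of 2.25 Å for C5-C1 was 0.01 Å too short, which counts as a hit.

The forecast of 2.45 Å for O9-C7 was 0.27 Å too long.

How far have these bonds come? The charges are IAO charges and the bond orders are of Wiberg's kind, in the IAO basis, at B3LYP-D3(BJ)/def2-SVP.

The bond order of C5-C1 at the transition state, 0.33, and that of O9-C7, 0.28, are about the same.

On the ranking of the two, the blind forecast that C5-C1 would be further along than O9-C7 at the transition state stays open: the calculation does not settle it.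

Elsewhere in the ring being built stand a bond order of 1.29 for C5-S4 at the transition state, a bond order of 2.40 for C1-C7 and a bond order of 1.14 for S4-O9.

The two forming bonds have made 30% of their change in bond order on average, and the transition state is early.

The path runs in one stage, through a saddle point with a single imaginary frequency of 395i cm-1.

Which partner gives electrons? Partner B has given up 0.03 e of charge at the transition state, and partner A has taken up 0.03 e of charge at the transition state.

The frontier orbitals belong here too: the gap from the HOMO of partner A to the LUMO of partner B at B3LYP-D3(BJ)/def2-SVP, 7.3 eV, is larger than the gap from the HOMO of partner B to the LUMO of partner A at B3LYP-D3(BJ)/def2-SVP, 5.3 eV.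

Let us turn to energies. Energies are given in electronic energy at ωB97M-V/def2-TZVP//B3LYP-D3(BJ)/def2-SVP in the gas phase, unless something else is named, and a barrier is counted from the separated molecules.

What does it cost to bend each partner into shape, and what comes back? The 15.7 kcal/mol of electronic energy to distort partner A, the 13.0 kcal/mol of electronic energy to distort partner B and the electronic interaction energy of -17.3 kcal/mol between them add up to the barrier of 11.4 kcal/mol in electronic energy above the separated molecules at B3LYP-D3(BJ)/def2-SVP in the gas phase.

How high is the climb, then? The calculation finds a 21.4 kcal/mol barrier in electronic energy above the separated molecules at ωB97M-V/def2-TZVP//B3LYP-D3(BJ)/def2-SVP in the gas phase.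

The blind forecast of 19.0 kcal/mol for the barrier in electronic energy above the separated molecules at ωB97M-V/def2-TZVP//B3LYP-D3(BJ)/def2-SVP in the gas phase was 2.4 kcal/mol too low.

Where does the step end? Its close comes with a reaction energy in electronic energy between the separate, relaxed molecules of the two sides at ωB97M-V/def2-TZVP//B3LYP-D3(BJ)/def2-SVP in the gas phase that comes to -49.9 kcal/mol.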